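The reacting atoms of `O=C(C(F)(F)F)[C:7](=[CH2:8])[CH2:3][O:1][C:4]#[N:6]>>O=C(C(F)(F)F)[C:7]([CH2:8][N:6]=[C:4]=[O:1])=[CH2:3]` form a ring of six at the transition state: O1, C3, C7, C8, N6 and C4. In the reactant, the methylene carbon C3 carries O1, O1 carries the cyano carbon C4, and C4 is triply bonded to N6. C3 is attached to C7, which is doubly bonded to the terminal methylene carbon C8 and also bears a carbonyl group with a trifluoromethyl group on it. The product has N6 on C8 and a chain of N6, C4 and O1 joined by two double bonds. Reading across the ring, N6-C8 forms and O1-C3 breaks, C7-C8 drops to a single bond, C3-C7 rises to a double bond, and C4-O1 rises to a double bond while the triple bond N6-C4 becomes a double bond. The carbonyl group stands outside the ring and keeps its drawn bonds.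

The step drawn here, read from left to right, is a [3,3]-sigmatropic rearrangement of an allylic cyanate or thiocyanate to an isocyanate or isothiocyanate.

How high is the barrier of this step? How far does that number move from one kind of energy to the next, from one level of theory to another, and from one medium to another? Where does the step end?

Here the level is ωB97M-V/def2-TZVP//B3LYP-D3(BJ)/def2-SVP in the gas phase, energies are told in electronic energy and a barrier is measured from the reactant at its lowest located minimum, save where something else is named. Counted this way, the step has a barrier of 18.6 kcal/mol at ωB97M-V/def2-TZVP//B3LYP-D3(BJ)/def2-SVP in the gas phase, in electronic energy, above the reactant at its lowest located minimum. Zero-point energy is the first correction, with a barrier of 17.4 kcal/mol at ωB97M-V/def2-TZVP//B3LYP-D3(BJ)/def2-SVP in the gas phase, in electronic energy with zero-point energy, above the reactant at its lowest located minimum. The heat of activation at constant pressure is what the reactant takes up in reaching the saddle point. Its value for this saddle point is a barrier of 17.0 kcal/mol at ωB97M-V/def2-TZVP//B3LYP-D3(BJ)/def2-SVP in the gas phase, in enthalpy, above the reactant at its lowest located minimum. Free energy comes next, with a barrier of 18.6 kcal/mol at ωB97M-V/def2-TZVP//B3LYP-D3(BJ)/def2-SVP in the gas phase, in free energy (harmonic, 1 atm), above the reactant at its lowest located minimum. The low modes can be treated differently, which leads to a barrier of 18.1 kcal/mol at ωB97M-V/def2-TZVP//B3LYP-D3(BJ)/def2-SVP in the gas phase, in free energy (low modes after Grimme, 1 atm), above the reactant at its lowest located minimum. The standard state is the final setting of this kind, and that treatment then comes to a barrier of 18.1 kcal/mol at ωB97M-V/def2-TZVP//B3LYP-D3(BJ)/def2-SVP in the gas phase, in free energy (low modes after Grimme, 1 M), above the reactant at its lowest located minimum.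

The structures now stay and the energy expression changes: one set of structures, the saddle point and the minima on both sides as optimised at B3LYP-D3(BJ)/def2-SVP, gives a barrier in electronic energy above the reactant at its lowest located minimum in the gas phase of 15.5 kcal/mol at B3LYP-D3(BJ)/def2-SVP, 14.1 kcal/mol at B3LYP-D3(BJ)/6-31G(d), 21.3 kcal/mol at M06-2X/def2-TZVP and 18.6 kcal/mol at ωB97M-V/def2-TZVP. As a shift, with B3LYP-D3(BJ)/def2-SVP as the reference, M06-2X/def2-TZVP//B3LYP-D3(BJ)/def2-SVP gives a barrier, counted from the reactant at its lowest located minimum, that is 5.8 kcal/mol higher, in electronic energy in the gas phase. In the same terms, with B3LYP-D3(BJ)/def2-SVP as the reference, B3LYP-D3(BJ)/6-31G(d)//B3LYP-D3(BJ)/def2-SVP gives a barrier, counted from the reactant at its lowest located minimum, that is 1.4 kcal/mol lower, in electronic energy in the gas phase.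

The medium is the final setting to vary: going from the gas phase to the SMD (solvation model based on density) continuum model of acetonitrile at B3LYP-D3(BJ)/def2-SVP, in electronic energy, moves the barrier, counted from the reactant at its lowest located minimum, by 0.3 kcal/mol: the two values count as about the same. For the other solvent, going from the gas phase to the SMD (solvation model based on density) continuum model of toluene at B3LYP-D3(BJ)/def2-SVP, in electronic energy, moves the barrier, counted from the reactant at its lowest located minimum, by 0.4 kcal/mol: the two values count as about the same.

The step ends in a -25.0 kcal/mol reaction energy at ωB97M-V/def2-TZVP//B3LYP-D3(BJ)/def2-SVP in the gas phase, in electronic energy, between the minima at the two ends of the path. A second calculation gives a -29.9 kcal/mol reaction energy at B3LYP-D3(BJ)/def2-SVP in the gas phase, in electronic energy, between the minima at the two ends of the path.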